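In `C[NH:6][NH:9][CH:5](O)[CH2:1]C>>C/[N:6]=[NH+:9]/[CH-:5]O.C[CH3:1]`, C1-H6 forms, C5-C1 breaks and N6-H6 breaks. The bonds that change in this step: a carbon-hydrogen bond forms, a carbon-carbon bond breaks, a hydrogen-nitrogen bond breaks and a nitrogen-nitrogen single bond becomes a double bond; the members of its class, steps that start from one molecule, drawn from a public data set and recomputed here, share this pattern. The sorting looks at the changing bonds and at which of them share an atom, at nothing beyond in the molecule; the members hold up to 10 non-hydrogen atoms.

What is the starting molecule? It is `C[CH2:1][CH:5](O)[NH:9][NH:6]C`, an open chain whose two nitrogens, N6 and N9, are joined by a single bond. N6 bears a methyl group and H6. N9 bears one hydrogen and is bonded to C5. C5 carries a hydroxyl group and a hydrogen, and its remaining bond goes to C1, the methylene end of an ethyl group.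

Where do the atoms of the broken bonds go? C5-C1 breaks, and the ethyl group parts from C5. N6-H6 breaks as well, and H6 passes to C1, where the new bond C1-H6 completes the second product, ethane, `C[CH3:1]`. In the reactant, N6 and C1 stand three bonds apart, along N9 and C5.

What does the other product bear? `C/[N:6]=[NH+:9]/[CH-:5]O` is drawn with a double bond between N6 and N9. N9 now carries a formal positive charge, and its neighbour C5 carries a formal negative charge.

On geometries from B3LYP-D3(BJ)/def2-SVP throughout: electronic energies in the gas phase, with barriers from the minimum at the reactant end of the path. -0.2 kcal/mol: by so much this step's barrier moves from B3LYP/def2-SVP, 64.4 kcal/mol, to B3LYP-D3(BJ)/def2-SVP, 64.2 kcal/mol. Among the 57 steps of its class computed alike the median move is -0.4 kcal/mol; between -0.9 kcal/mol and +0.3 kcal/mol lie eight of ten: this step lies inside that span. The class's median move is small, -0.4 kcal/mol, so it is the allowance that counts; take the barrier at B3LYP/def2-SVP of a next step computed alike and add the median of its class; the barrier at B3LYP-D3(BJ)/def2-SVP should lie within 0.7 kcal/mol of that: eight of ten or more of the counted steps lay inside. Taken as it is, this step's barrier at B3LYP/def2-SVP misses the one at B3LYP-D3(BJ)/def2-SVP by 0.2 kcal/mol; once the median is added the distance is 0.2 kcal/mol (the sum: 64.0 kcal/mol): within the allowance. The 57 steps counted include this step.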